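How high is the barrier in the step `O(C)[c:7]1c(cc2ccnc(c2[cH:6]1)-c1cc(c(c(c1)OC)OC)OC)F.[CH3:5]>>[C:7]1(=C(F)C=C2[C](C(c3cc(c(OC)c(c3)OC)OC)=NC=C2)[C@@H:6]1[CH3:5])OC`? In kind, the step is an addition of a small carbon radical to a ring carbon of a six-membered aromatic ring. The incoming species is the methyl radical, whose carbon is C5, and the ring carbon that receives it is C6, which carries a hydrogen. One bond forms, C6-C5, and none breaks as drawn. C6 has two ring neighbours: C7, which bears a methoxy group and stands next to the carbon bearing fluorine, and a ring-fusion carbon. That fusion carbon is attached to the carbon of the nitrogen ring that holds the trimethoxyphenyl group. In the product C6 is a saturated carbon bearing hydrogen and methyl. C7-C6 turns into a single bond. C7 is double-bonded to the carbon bearing fluorine, and the unpaired electron is drawn on the ring-fusion carbon. How long is the forming bond at the transition state, and how long is C7-C6 there? The saddle point shows C6-C5 measuring 2.23 Å at the saddle and C7-C6 measuring 1.39 Å at the saddle point. For comparison, the ring bond shows C7-C6 measuring 1.37 Å at the reactant end of the path. Those two bonds appear as C6-C5 measuring 1.55 Å at the product end and C7-C6 measuring 1.50 Å at the product end. What does the addition cost in energy, and where does it finish? For the energies, the measure is gas-phase electronic energy, from the separate molecules. Energies and coordinates come from the neural network potential OrbMol v2. The step has a 5.6 kcal/mol barrier. It comes with a reaction energy of -23.6 kcal/mol, between the isolated, relaxed molecules of both sides. The path began from one initial conformer. The potential was trained to match ωB97M-V/def2-TZVPD. The energy of the separated reactants was raised by four tenths of a kcal/mol, to agree with DFT on like steps.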